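I start with what is drawn. The reactant is `NC(=O)C(N)(N)C(N)=O`, with labels `N[C:9](=[O:6])[C:4](N)(N)[C:5](N)=O`. C4 is a saturated carbon. It carries two amino groups and two carbamoyl carbons, C9 and C5. C9 bears an amino group and the carbonyl oxygen O6. C5 bears an amino group and its own carbonyl oxygen. The product is `N[C:9]([O:6][C:5](N)=O)=[C:4](N)N`.

Now the bonds. C5-O6 forms. C4-C5 breaks. C4-C9 rises to a double bond. C9-O6 drops to a single bond. The carbamoyl group on C5 moves from carbon to oxygen. The reacting atoms C4, C9, O6 and C5 make a ring of four atoms at the transition state.

What would one expect from the structures alone? The forecaster reasoned that a four-membered arrangement by itself should make the shift costly. It reasoned that the negative charge left on C4 would spread onto O6 and would be tempered by the two amino groups. The forecaster pictured the departing carbamoyl fragment as a cation that would be steadied by its own amino group and oxygen. Both fragments should therefore tolerate separation, so the forecaster expected C4-C5 to change before C5-O6. The transition state was expected to be central in the overall progress. The forecaster thought that the carbamoyl fragment would swing over to O6 in a second phase, so it expected a path in two stages. The forecaster argued that the good stabilisation of both charges should bring the cost of the shift down.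

I commit to following the path and checking each item in turn. Two conventions before any number. For the energies, energies are given in electronic energy at B3LYP-D3(BJ)/def2-SVP in the gas phase, unless something else is named, and a barrier is counted from the minimum at the reactant end of the path. For the bonds, bond orders are Wiberg bond orders in the IAO basis and charges are IAO charges.

I look at the migrating carbon C5 and its two contacts, the old one to C4 and the new one to O6. In the calculation, at 25% of the stretch of the path in which the bonds change the electronic energy at B3LYP-D3(BJ)/def2-SVP in the gas phase is 42.5 kcal/mol above the minimum at the reactant end of the path, with C5-O6 at 2.03 Å (bond order 0.15), C4-C5 at 1.82 Å (0.71).

Next I go on to the top of the profile and look at the same two contacts there. The computed path shows that at 61% of that stretch the energy is 66.8 kcal/mol, with C5-O6 at 1.64 Å (bond order 0.58), C4-C5 at 2.12 Å (0.33).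

Where does this top lie among the bond changes? The blind forecast that the transition state would be central does not hold: judged by how far the bond changes have come, the transition state is late.

Do the two contacts of C5 change one after the other? On the sequence, the forecast that C4-C5 would change before C5-O6 along the path has the numbers leaning in its favour: the bond orders put C4-C5 ahead, though not by enough on every measure for a firm call.

How many stages does the path have? As for the profile, the forecast that the path would run in two stages does not hold: the path has a single stage.

Now the height. The climb from the reactant comes out as a 66.8 kcal/mol barrier in electronic energy above the minimum at the reactant end of the path at B3LYP-D3(BJ)/def2-SVP in the gas phase. A single-point energy on the same geometry gives a 67.8 kcal/mol barrier in electronic energy above the minimum at the reactant end of the path at ωB97M-V/def2-TZVP//B3LYP-D3(BJ)/def2-SVP in the gas phase. For the barrier itself, the blind forecast of 32.0 kcal/mol for the barrier in electronic energy above the minimum at the reactant end of the path at B3LYP-D3(BJ)/def2-SVP in the gas phase lies 34.8 kcal/mol under the calculated value.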